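`F[C:2]1=[CH:9][CH2:8][CH2:4]1>>F[C:2]([CH:9]=[CH2:8])=[CH2:4]`

`CC(C)(C)[C:2]1=[CH:9][CH2:8][CH2:4]1>>CC(C)(C)[C:2]([CH:9]=[CH2:8])=[CH2:4]`

Read from left to right, both reactions drawn here are of one class: each is an electrocyclic ring opening of a cyclobutene.

The ring is the same in the fluoro member and the tert-butyl member: four carbons and one double bond. Going round it, C2 is double-bonded to C9, C9 is joined to C8, C8 to C4, and C4 back to C2. C9 carries one hydrogen, and C8 and C4 are methylene carbons. In both reactions C8-C4 breaks, and no bond forms between atoms that were unconnected. C8-C9 rises to a double bond, C2-C4 rises to a double bond, and C9-C2 drops to a single bond. The one group that is changed stands on C2: a fluorine atom in the fluoro member, a tert-butyl group in the tert-butyl member. C2 is bonded directly to C4, one end of the breaking bond. Each product is an open chain of four carbons with two double bonds, C4 to C2 and C9 to C8, and the group stays on C2.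

The energies in both media rest on the geometries optimised in the gas phase; the numbers compared are electronic energies at B3LYP-D3(BJ)/def2-SVP; which barrier is the lower is said only for gaps over 1.0 kcal/mol; a barrier means, for both members, the height above the reactant at its lowest located minimum.

In the gas phase, the fluoro member has a barrier of 35.9 kcal/mol and the tert-butyl member one of 36.9 kcal/mol; at 1.0 kcal/mol apart the two are too close to call.

In a conductor-like polarizable continuum model of toluene one finds a barrier of 35.7 kcal/mol for the fluoro member and of 36.8 kcal/mol for the tert-butyl member, a gap of 1.1 kcal/mol with the fluoro member as the lower.

The fluoro member's barrier moves by -0.2 kcal/mol from the gas phase to the conductor-like model of toluene, the tert-butyl member's by -0.1 kcal/mol: the gap (the tert-butyl member's barrier less the fluoro member's) goes from +1.0 kcal/mol to +1.1 kcal/mol and so moves by 0.1 kcal/mol.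

Among 177 counted pairs that 120 reactions of the class form, the median size of a barrier's move is 0.1 kcal/mol, that of a gap's move 0.1 kcal/mol; 0.2 kcal/mol or less is the move of eight gaps in ten; taken over the 110 pairs whose gap is called in the gas phase: the same order in the conductor-like model of toluene in 108, the other order in none, too close to call in 2; the class's count takes in this pair too.

If a further pair of this class is in question, the gap in the conductor-like model of toluene is estimated as the gap in the gas phase, plus or minus 0.2 kcal/mol in eight cases of ten; a barrier by itself moves by 0.1 kcal/mol in the median, no further than a gap (0.1 kcal/mol); how true the continuum model is lies outside these numbers.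

With 0.1 kcal/mol, the move of this pair's gap lies within the allowance of 0.2 kcal/mol; too close to call in the gas phase, the pair's order is called in the conductor-like model of toluene: the fluoro member has the lower barrier.

How often such an estimate holds was counted on some computed cases of the class; for further cases it may hold less often.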